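`C/[C:5](C1OCCO1)=[S+:2]\[O-:9].C[CH:3]=[CH2:6]>>C[C@@:5]1(C2OCCO2)[S:2][O:9][C@@H:3](C)[CH2:6]1`

`C/[C:5](C1OCCO1)=[S+:2]\[O-:9].FC(F)(F)[CH:3]=[CH2:6]>>C[C@:5]1(C2OCCO2)[S:2][O:9][C@H:3](C(F)(F)F)[CH2:6]1`

Each of the two reactions drawn here, read from left to right, is a 1,3-dipolar cycloaddition of a sulfine (a thiocarbonyl oxide) to an alkene.

One change separates the two drawings: C3 of the alkene carries a methyl group in the methyl member and a trifluoromethyl group in the trifluoromethyl member. C3 is one of the atoms that gains a bond, so the group sits directly on a reacting atom.

The sulfine is common to both members. Its three-atom unit runs C5, S2, O9: C5 is double-bonded to S2, S2 carries the formal plus charge and O9 the formal minus charge. C5 also bears a methyl group and a dioxolane ring, a five-membered ring with two oxygens, attached through the carbon between those oxygens. The alkene has C6 as its methylene end and C3 as its substituted end; in the methyl member it is propene.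

Two bonds form in each reaction: C5-C6 and O9-C3. C5-S2 drops to a single bond, and C6-C3 drops to a single bond. No bond breaks as drawn, and every atom of both reactants ends up in the product.

Each product is a saturated five-membered ring running C5, S2, O9, C3, C6 and back to C5, with the formal charges gone. C5 keeps its methyl group and dioxolane ring, and C3 keeps the varied group beside its hydrogen. C5 and C3 are stereocentres in both products, each drawn with a defined configuration.

Two barriers that lie 1.0 kcal/mol or less apart count as too close to call; all barriers here are electronic energies in the gas phase; no structure is optimised anew for either level: the geometries are those of B3LYP-D3(BJ)/def2-SVP; the zero of both barriers is the separated molecules.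

At B3LYP-D3(BJ)/def2-SVP, the methyl member has a barrier of 11.1 kcal/mol and the trifluoromethyl member one of 11.5 kcal/mol; the gap, 0.4 kcal/mol, is too close to call.

At B3LYP-D3(BJ)/def2-TZVP the barrier is 19.4 kcal/mol for the methyl member and 21.4 kcal/mol for the trifluoromethyl member; between the two lies a gap of 2.0 kcal/mol, the methyl member being the lower.

Going from B3LYP-D3(BJ)/def2-SVP to B3LYP-D3(BJ)/def2-TZVP, the barrier of the methyl member moves by +8.3 kcal/mol, that of the trifluoromethyl member by +9.9 kcal/mol; the gap, the trifluoromethyl member's barrier less the methyl member's, goes from +0.4 kcal/mol to +2.0 kcal/mol: a move of 1.6 kcal/mol.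

Among 436 counted pairs that 356 reactions of the class form, a single barrier moves by a median of 9.1 kcal/mol, the gap of a pair by a median of 0.9 kcal/mol, signs left aside; eight of ten gaps stay within 1.5 kcal/mol; the order that is called at B3LYP-D3(BJ)/def2-SVP, in 297 pairs, stands at B3LYP-D3(BJ)/def2-TZVP in 243, is turned round in none and is too close to call in 54; this pair is among those counted.

As for a further pair of this class, the gap at B3LYP-D3(BJ)/def2-TZVP is estimated as the gap at B3LYP-D3(BJ)/def2-SVP, plus or minus 1.5 kcal/mol in eight cases of ten; a single barrier is another matter: its median move, 9.1 kcal/mol, is at least twice the gap's, 0.9 kcal/mol; how true either level is lies outside these numbers.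

The gap of this pair moves by 1.6 kcal/mol, which lies beyond the 1.5 kcal/mol that covers eight cases of ten; and an order that cannot be called at B3LYP-D3(BJ)/def2-SVP is called at B3LYP-D3(BJ)/def2-TZVP: the lower barrier is the methyl member's.

How often such an estimate holds was counted on some computed cases of the class; for further cases it may hold less often.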